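Notes to self: one pair, one changed group. The isobutyl member as drawn: `CC(C)C[CH2:3][CH2:2][Se@@:6](C)=[O:8]>>CC(C)C[CH:3]=[CH2:2].C[Se:6][OH:8]`. The acetamido member as drawn: `CC(=O)N[CH2:3][CH2:2][Se@@:6](C)=[O:8]>>CC(=O)N[CH:3]=[CH2:2].C[Se:6][OH:8]`. Read the left side of either one. Se6 carries a methyl group and O8, and it is bonded to C2. C2 is a methylene joined to C3. C3 carries H3 and the group that varies. Apart from that group the two drawings are the same.

On the right side the former H3 sits on O8: H3-O8 forms and H3-C3 breaks. C2-Se6 breaks too, Se6-O8 drops to a single bond, and C3-C2 rises to a double bond. Both members give an alkene and the small selenium product `C[Se]O`. The change therefore sits directly on a reacting atom. In the isobutyl member C3 is bonded to a carbon of the chain, and in the acetamido member to the amide nitrogen.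

The forecaster expected the isobutyl group to leave the character of H3-C3 unchanged. The forecaster reasoned that the amide nitrogen would pull on C3 and loosen H3-C3, which would ease the transfer of H3 to O8. It thought that the nitrogen lone pair would start to delocalize into the forming C3-C2 double bond. The amide carbonyl should blunt that donation somewhat. A contact between the amide hydrogen and O8 in the reactant was expected to reduce the advantage without erasing it. The forecaster concluded that the acetamido barrier would lie below the isobutyl one.

For the energies, unless something else is named, an energy here is an electronic energy at ωB97M-V/def2-TZVP on geometries from B3LYP-D3(BJ)/def2-SVP in the gas phase, and a barrier is counted from the reactant at its lowest located minimum. On the direction of the effect, the blind forecast that the acetamido member would have the lower barrier does not hold: the barrier in electronic energy above the reactant at its lowest located minimum at ωB97M-V/def2-TZVP//B3LYP-D3(BJ)/def2-SVP in the gas phase for the acetamido member, 30.0 kcal/mol, is higher than that for the isobutyl member, 26.4 kcal/mol. The blind forecast of 2.0 kcal/mol for the gap by which the acetamido member would lie below the other, both barriers taken in electronic energy above the reactant at its lowest located minimum at ωB97M-V/def2-TZVP//B3LYP-D3(BJ)/def2-SVP in the gas phase, came out 5.6 kcal/mol too large. Written from the isobutyl member's side, the barrier in electronic energy above the reactant at its lowest located minimum at ωB97M-V/def2-TZVP//B3LYP-D3(BJ)/def2-SVP in the gas phase of the isobutyl member lies 3.6 kcal/mol below that of the acetamido member.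

Now the two transition states, one bond at a time. By bond order is meant the Wiberg bond order in the IAO basis, at B3LYP-D3(BJ)/def2-SVP. The group sits on C3. The bond to ask about next is H3-C3, then its partner H3-O8, then C2-Se6. In the optimised structures the acetamido member has 1.28 Å for H3-O8 and 1.34 Å for H3-C3 and 2.46 Å for C2-Se6 at the transition state of the acetamido member. The isobutyl member has 1.30 Å for H3-O8 and 1.31 Å for H3-C3 and 2.50 Å for C2-Se6 at the transition state of the isobutyl member. Across the pair, the two members are about the same in the H3-O8 distance, the H3-C3 distance, the mean share of their change in bond order that the three forming and breaking bonds have made and the synchronicity, all at the transition state. That leaves C2-Se6, the bond to selenium. C2-Se6 at the transition state of the isobutyl member, 2.50 Å, is longer than that bond at the transition state of the acetamido member, 2.46 Å.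

How far has each bond come inside one member? At the transition state of the acetamido member, H3-C3 and H3-O8 are about equally far along, and at the transition state of the isobutyl member, H3-C3 and H3-O8 are about equally far along. At the transition state of the isobutyl member, H3-C3 and C2-Se6 are about equally far along. Along the path of the step, the transition state is central in both members. At the products' end of the step, the reaction energy in electronic energy between the separate, relaxed molecules of the two sides at ωB97M-V/def2-TZVP//B3LYP-D3(BJ)/def2-SVP in the gas phase for the acetamido member, 0.6 kcal/mol, and that for the isobutyl member, 1.1 kcal/mol, are about the same. A second pair of barriers closes these notes: the barrier in electronic energy above the reactant at its lowest located minimum at B3LYP-D3(BJ)/def2-SVP in the gas phase for the acetamido member, 22.0 kcal/mol, is higher than that for the isobutyl member, 18.7 kcal/mol.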